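I begin with the drawing: `Brc1ccc(N2[CH2:9][CH:8]=[CH:5][CH2:3]2)cc1>>Brc1ccc(-n2[cH:9][cH:8][cH:5][cH:3]2)cc1.[H][H]`. The left side has a ring of five atoms, a nitrogen and four carbons. The nitrogen carries a para-bromophenyl group. That same nitrogen is bonded to C9 and to C3, and these are the carbons that give up hydrogen. C9 bears H9. C3 bears H3. Next to them stand C8 and C5, joined by the ring's double bond. On the right the ring keeps its five atoms, the para-bromophenyl group stays on the nitrogen, and dihydrogen stands apart. What has to change? H9-C9 breaks. C3-H3 breaks. H9-H3 forms. Two bonds break and one forms. C9-C8 rises to a double bond. C5-C3 rises to a double bond. C8-C5 drops to a single bond. As drawn, from left to right, this step is a loss of dihydrogen from a five-membered ring (a 1,4-elimination across the ring).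

Where does the geometry come from? The saddle point and the minima on both sides were optimised at B3LYP-D3(BJ)/def2-SVP, in the gas phase. Every other level is a single point on those geometries. Two things stay open. How high is the barrier at the level of the optimisation? How far apart are the numbers at the other levels?

Unless something else is named, barriers are counted from the reactant at its lowest located minimum and given in electronic energy, in the gas phase, at B3LYP-D3(BJ)/def2-SVP. I begin with the level of the optimisation, and the step carries a barrier that comes to 54.6 kcal/mol above the reactant at its lowest located minimum, in electronic energy at B3LYP-D3(BJ)/def2-SVP in the gas phase. The next level is the same one with the dispersion term removed. There the step carries a barrier that comes to 56.3 kcal/mol above the reactant at its lowest located minimum, in electronic energy at B3LYP/def2-SVP//B3LYP-D3(BJ)/def2-SVP in the gas phase. Another name and another basis set come next. The step now shows a barrier that comes to 58.3 kcal/mol above the reactant at its lowest located minimum, in electronic energy at M06-2X/6-31G(d)//B3LYP-D3(BJ)/def2-SVP in the gas phase. The remaining level brings a third basis set. With it the step has a barrier that comes to 57.6 kcal/mol above the reactant at its lowest located minimum, in electronic energy at ωB97X-D/def2-TZVP//B3LYP-D3(BJ)/def2-SVP in the gas phase.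

Now the other end of the step. How do the two sides stand as separate molecules? The level of the optimisation assigns the step an 11.3 kcal/mol reaction energy between the separate, relaxed molecules of the two sides, in electronic energy at B3LYP-D3(BJ)/def2-SVP in the gas phase. With the dispersion term removed, I write down a 9.6 kcal/mol reaction energy between the separate, relaxed molecules of the two sides, in electronic energy at B3LYP/def2-SVP//B3LYP-D3(BJ)/def2-SVP in the gas phase. Beside these I set a 12.9 kcal/mol reaction energy between the separate, relaxed molecules of the two sides, in electronic energy at M06-2X/6-31G(d)//B3LYP-D3(BJ)/def2-SVP in the gas phase. To close the list I note a 12.5 kcal/mol reaction energy between the separate, relaxed molecules of the two sides, in electronic energy at ωB97X-D/def2-TZVP//B3LYP-D3(BJ)/def2-SVP in the gas phase.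

Now I hold each barrier against the level of the optimisation. The dispersion term comes up front. At B3LYP-D3(BJ)/def2-SVP, in electronic energy, the D3(BJ) dispersion term lowers the barrier, counted from the reactant at its lowest located minimum, by 1.7 kcal/mol. Then the next single point. From B3LYP-D3(BJ)/def2-SVP to M06-2X/6-31G(d)//B3LYP-D3(BJ)/def2-SVP the barrier, counted from the reactant at its lowest located minimum, rises by 3.7 kcal/mol; both barriers are in electronic energy in the gas phase. That leaves one more. From B3LYP-D3(BJ)/def2-SVP to ωB97X-D/def2-TZVP//B3LYP-D3(BJ)/def2-SVP the barrier, counted from the reactant at its lowest located minimum, rises by 3.0 kcal/mol; both barriers are in electronic energy in the gas phase.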